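The forecaster could see the structures, the bonds that change, the level and the medium. It could see nothing of the calculation. I start from the same place. The drawing is this: `COC(OC)[C:6]1=[CH:8][C:4](=O)[CH2:9]1>>COC(OC)[C:6]([CH:8]=[C:4]=O)=[CH2:9]`. As drawn, from left to right, this step is an electrocyclic ring opening of a cyclobutenone to a vinylketene.

I read the left side first. It has a four-membered ring. C4 carries the carbonyl oxygen. C9 is the methylene carbon. C6 bears the dimethoxymethyl group. C8 carries one hydrogen. Now I commit to the bond changes. C4-C9 breaks. C4-C8 rises to a double bond. C6-C9 rises to a double bond. C8-C6 drops to a single bond. The right side is open, with C9 as a terminal methylene and C4 as a ketene carbon.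

Now I turn to the forecaster. It judged the dimethoxymethyl group a weak donor. It expected that group to have a small effect on the barrier. The forecaster expected at most a slight lowering from it. The forecaster reasoned that opening the ring should roughly balance the loss of a normal ketone. It expected a step close to thermoneutral. It reasoned that its figure for the barrier should include the slight lowering. The forecaster pictured C4-C9 stretched beyond a normal single bond and still partly intact at the transition state. The forecaster reasoned that a nearly thermoneutral step with a partly broken bond should have its transition state roughly midway. It judged that transition state central.

I leave the expectations now and take the numbers. I need one convention before any energy. Barriers are counted from the reactant at its lowest located minimum; unless something else is named they are given in electronic energy, in the gas phase, at ωB97X-D/def2-SVP//B3LYP-D3(BJ)/def2-SVP. For the step as a whole I take a reaction energy of -0.9 kcal/mol in electronic energy between the separate, relaxed molecules of the two sides at ωB97X-D/def2-SVP//B3LYP-D3(BJ)/def2-SVP in the gas phase.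

Now the climb. The calculation gives a barrier in electronic energy above the reactant at its lowest located minimum at ωB97X-D/def2-SVP//B3LYP-D3(BJ)/def2-SVP in the gas phase that comes to 29.7 kcal/mol. The blind forecast of 29.0 kcal/mol for the barrier in electronic energy above the reactant at its lowest located minimum at ωB97X-D/def2-SVP//B3LYP-D3(BJ)/def2-SVP in the gas phase came out 0.7 kcal/mol too low, which counts as a hit.

Next I follow the breaking bond. Along the path I find C4-C9 measuring 1.57 Å at the reactant end of the path, and then C4-C9 measuring 2.09 Å at the transition state. The forecast of 2.15 Å for C4-C9 came out 0.06 Å too long, which counts as a hit.

I want the electrons next, and that needs a definition. By bond order is meant the Wiberg bond order in the IAO basis, by charge the IAO charge, at B3LYP-D3(BJ)/def2-SVP. I look at both ends of the breaking bond. At the carbonyl end I find C4 with a charge of 0.38 e at the reactant end of the path and C4 with a charge of 0.40 e at the transition state. At the methylene end stand C9 with a charge of -0.30 e at the reactant end of the path and C9 with a charge of -0.38 e at the transition state.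

One thing about the route comes next. The path runs in one stage.

How far has the breaking bond come? C4-C9 stands at 54% of its change in bond order at the transition state. The saddle point carries a C4-C9 bond order of 0.46. Beside it stand a C4-C8 bond order of 1.33, a C6-C9 bond order of 1.32 and a C8-C6 bond order of 1.41. The blind forecast that the transition state would be central holds: this is a central transition state.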